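Two neutral molecules stand on the left of `CCOc1cccc[n:1]1.C=CC[CH2:6][Cl:7]>>C=CC[CH2:6][n+:1]1ccccc1OCC.[Cl-:7]`. In the first, the ring nitrogen N1 carries no substituent of its own, and the ring carbon next to it bears an ethoxy group. In the second, C6 is an unbranched methylene carbon that bears Cl7 and is joined to a second methylene group, which leads on to a terminal double bond. On the right, N1 carries the butenyl chain and a formal positive charge, and chloride stands apart as an anion. N1-C6 forms, and C6-Cl7 breaks in the same step.

As drawn, from left to right, this step is a Menshutkin-type alkylation of an azine at nitrogen by an alkyl halide.

The forecaster reasoned that the oxygen of the ethoxy group would raise the electron density on N1. Its inductive pull was thought to offset this in part. The forecaster judged that bringing C6 in beside that group would carry a cost, and that N1 would be a weaker nucleophile than the nitrogen of an unsubstituted pyridine. C6 was thought to behave like the carbon of an ordinary primary alkyl chloride, with the double bond giving no real help. Attack from the side opposite Cl7 should be easy, and chloride should be a decent leaving group. The forecaster concluded that the barrier would lie at the upper end of what primary chlorides show with pyridines. The forecaster expected the whole step to run slightly downhill, since the surrounding continuum should stabilise the separated ions.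

How high is the climb? What follows is electronic energy at ωB97M-V/def2-TZVP on geometries from B3LYP-D3(BJ)/ma-def2-SVP (with p functions on hydrogen) in a conductor-like polarizable continuum model of acetonitrile wherever nothing else is named, with each barrier counted from the separated molecules; the geometries were optimised in that medium too. The calculation gives a barrier in electronic energy above the separated molecules at ωB97M-V/def2-TZVP//B3LYP-D3(BJ)/ma-def2-SVP (with p functions on hydrogen) in a conductor-like polarizable continuum model of acetonitrile that comes to 21.1 kcal/mol. As for the height of the saddle point, the blind forecast of 26.0 kcal/mol for the barrier in electronic energy above the separated molecules at ωB97M-V/def2-TZVP//B3LYP-D3(BJ)/ma-def2-SVP (with p functions on hydrogen) in a conductor-like polarizable continuum model of acetonitrile lies 4.9 kcal/mol over the calculated value.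

The count can also start elsewhere. The two partners form a complex at the reactant end of the path, and this minimum is a starting point of its own. From it the path has a barrier in electronic energy above the complex of the two partners at ωB97M-V/def2-TZVP//B3LYP-D3(BJ)/ma-def2-SVP (with p functions on hydrogen) in a conductor-like polarizable continuum model of acetonitrile that comes to 24.4 kcal/mol.

The distance between the two starting points can also be read at the level that produced the geometries. Counted from the complex of the two partners the barrier in electronic energy at B3LYP-D3(BJ)/ma-def2-SVP (with p functions on hydrogen) in a conductor-like polarizable continuum model of acetonitrile is 4.2 kcal/mol higher than counted from the separated molecules. One caution: in a basis of this size each partner borrows the other's basis functions once the two are close, which lowers the complex and the transition state by a few kcal/mol against the separated molecules (basis-set superposition).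

The next question concerns the method alone, with every structure left untouched. With the saddle point and the minima on both sides kept as optimised at B3LYP-D3(BJ)/ma-def2-SVP (with p functions on hydrogen), the barrier in electronic energy above the separated molecules in a conductor-like polarizable continuum model of acetonitrile comes to 13.7 kcal/mol at B3LYP-D3(BJ)/ma-def2-SVP (with p functions on hydrogen), 22.9 kcal/mol at M06-2X/def2-TZVP, 21.4 kcal/mol at ωB97X-D/def2-TZVP and 21.1 kcal/mol at ωB97M-V/def2-TZVP.

Where does the step lead? The step carries a -10.1 kcal/mol reaction energy in electronic energy between the separate, relaxed molecules of the two sides at ωB97M-V/def2-TZVP//B3LYP-D3(BJ)/ma-def2-SVP (with p functions on hydrogen) in a conductor-like polarizable continuum model of acetonitrile. The blind forecast of -6.0 kcal/mol for the reaction energy in electronic energy between the separate, relaxed molecules of the two sides at ωB97M-V/def2-TZVP//B3LYP-D3(BJ)/ma-def2-SVP (with p functions on hydrogen) in a conductor-like polarizable continuum model of acetonitrile lies 4.1 kcal/mol over the calculated value. The path has a -12.2 kcal/mol reaction energy in electronic energy between the minima at the two ends of the path at ωB97M-V/def2-TZVP//B3LYP-D3(BJ)/ma-def2-SVP (with p functions on hydrogen) in a conductor-like polarizable continuum model of acetonitrile. The same path also has a -19.9 kcal/mol reaction energy in electronic energy between the minima at the two ends of the path at B3LYP-D3(BJ)/ma-def2-SVP (with p functions on hydrogen) in a conductor-like polarizable continuum model of acetonitrile.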